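Let us look at what sits on the reacting atoms in `C/[N+:3]([O-:5])=[CH:1]/c1ccccc1Cl.C/[CH:4]=[CH:6]/C=O>>C[N:3]1[O:5][C@H:6](C=O)[C@@H:4](C)[C@@H:1]1c1ccccc1Cl`. C1 carries a chlorophenyl ring and a double bond to N3. N3 carries a methyl group and O5, with a positive formal charge on N3 and a negative one on O5. In the partner, C4 carries a methyl group, C6 carries a formyl group, and C4 and C6 share the double bond. Two bonds form, C1-C4 and O5-C6, so a five-membered ring closes in the product. C1-N3 drops to a single bond, and C4-C6 drops to a single bond.

The step drawn here, read from left to right, is a 1,3-dipolar cycloaddition of a nitrone to an alkene.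

We find the saddle point and the minima on both sides by optimisation at B3LYP-D3(BJ)/def2-SVP, and each other level is a single point on those geometries. At the saddle point the reacting atoms form a ring of five atoms, and the shape is exo, with the formyl C=O s-cis to the C4-C6 double bond. What does a move to M06-2X/6-311+G(d,p) do to the barrier? What does a move to ωB97X-D/def2-SVP do? And how high is the barrier at each level?

Here the level is B3LYP-D3(BJ)/def2-SVP in the gas phase, energies are told in electronic energy and a barrier is measured from the separated molecules, save where something else is named. We take the shifts first. With B3LYP-D3(BJ)/def2-SVP as the reference, M06-2X/6-311+G(d,p)//B3LYP-D3(BJ)/def2-SVP gives a barrier, counted from the separated molecules, that is 4.4 kcal/mol higher, in electronic energy in the gas phase. Next, with B3LYP-D3(BJ)/def2-SVP as the reference, ωB97X-D/def2-SVP//B3LYP-D3(BJ)/def2-SVP gives a barrier, counted from the separated molecules, that is 1.3 kcal/mol higher, in electronic energy in the gas phase.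

Now the barriers themselves. The step has a barrier of 9.9 kcal/mol in electronic energy above the separated molecules at B3LYP-D3(BJ)/def2-SVP in the gas phase. Beside it we write a barrier of 14.3 kcal/mol in electronic energy above the separated molecules at M06-2X/6-311+G(d,p)//B3LYP-D3(BJ)/def2-SVP in the gas phase. The third entry on the board is a barrier of 11.2 kcal/mol in electronic energy above the separated molecules at ωB97X-D/def2-SVP//B3LYP-D3(BJ)/def2-SVP in the gas phase.

What separates the two sides of the step, product against reactants? The calculation has a reaction energy of -20.9 kcal/mol in electronic energy between the separate, relaxed molecules of the two sides at B3LYP-D3(BJ)/def2-SVP in the gas phase. Under that we put a reaction energy of -28.1 kcal/mol in electronic energy between the separate, relaxed molecules of the two sides at M06-2X/6-311+G(d,p)//B3LYP-D3(BJ)/def2-SVP in the gas phase. The column ends with a reaction energy of -29.6 kcal/mol in electronic energy between the separate, relaxed molecules of the two sides at ωB97X-D/def2-SVP//B3LYP-D3(BJ)/def2-SVP in the gas phase.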